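`C1CC12[CH:8]=[CH:1][CH:4]=[CH:5]2.c1coc(C[CH:9]=[O:3])n1`

One position varies in this series, the group carried by the methylene carbon next to the aldehyde carbon C9, and five groups are tried there: oxazol-2-yl, methoxycarbonyloxy, 2-furyl, 3-furyl and fluoro. The five aldehydes are `O=CCc1ncco1`, `COC(=O)OCC=O`, `O=CCc1ccco1`, `O=CCc1ccoc1` and `O=CCF`, and each meets the same diene, `C1=CC2(C=C1)CC2`. For the oxazol-2-yl member the reaction as drawn is `C1CC12[CH:8]=[CH:1][CH:4]=[CH:5]2.c1coc(C[CH:9]=[O:3])n1>>c1coc(C[C@@H:9]2[C@@H:8]3C4(CC4)[C@@H:5]([CH:4]=[CH:1]3)[O:3]2)n1`.

Two bonds form in every member: C8-C9 forms between one diene terminus and the aldehyde carbon, and C5-O3 forms between the other terminus and the aldehyde oxygen. As drawn, C9-O3 drops to a single bond, C8-C1 and C4-C5 each drop to a single bond, and C1-C4 rises to a double bond. At the transition state the reacting atoms form a ring of six atoms: C8, C1, C4, C5, O3 and C9.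

The varied group stands outside that ring, with the methylene carbon between it and C9. Drawn side by side, the members fall into two groups. Three attach through a ring carbon, and two attach through a heteroatom: an oxygen in the methoxycarbonyloxy member, fluorine in the fluoro member. Among the ring groups, the attached carbon of oxazol-2-yl is bonded to a ring oxygen and a ring nitrogen, that of 2-furyl to a ring oxygen and a ring carbon, and that of 3-furyl to two ring carbons. How high is each barrier, how far have the new bonds come at the transition state, and which other quantity changes along with the barrier?

Unless something else is named, barriers are counted from the separated molecules and given in electronic energy, in the gas phase, at ωB97M-V/def2-TZVP//B3LYP-D3(BJ)/def2-SVP. Each member's transition state is the exo one; the endo paths are not compared here. Two of the members can be set directly beside each other: the barrier in electronic energy above the separated molecules at ωB97M-V/def2-TZVP//B3LYP-D3(BJ)/def2-SVP in the gas phase for the oxazol-2-yl member, 20.8 kcal/mol, and that for the methoxycarbonyloxy member, 20.7 kcal/mol, are about the same. Next to these stands a barrier of 21.0 kcal/mol in electronic energy above the separated molecules at ωB97M-V/def2-TZVP//B3LYP-D3(BJ)/def2-SVP in the gas phase for the fluoro member. For one of the furan rings the calculation arrives at a barrier of 22.0 kcal/mol in electronic energy above the separated molecules at ωB97M-V/def2-TZVP//B3LYP-D3(BJ)/def2-SVP in the gas phase for the 2-furyl member. The highest barrier in electronic energy above the separated molecules at ωB97M-V/def2-TZVP//B3LYP-D3(BJ)/def2-SVP in the gas phase in the series is 23.8 kcal/mol, for the 3-furyl member, and the series spans a range of 3.1 kcal/mol between the lowest and the highest value of the barrier in electronic energy above the separated molecules at ωB97M-V/def2-TZVP//B3LYP-D3(BJ)/def2-SVP in the gas phase in the series.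

What do the saddle points look like? Bond orders are Wiberg bond orders in the IAO basis, at B3LYP-D3(BJ)/def2-SVP. The transition state is central in all five members. Which of the two new bonds has come further? At the transition state of the 3-furyl member, C5-O3 is less advanced than C8-C9, and C8-C9 is further along than C5-O3 at the transition state of the fluoro member. The optimised structures have C8-C9 at 1.95 Å and C5-O3 at 2.08 Å at the transition state of the 3-furyl member, and C8-C9 at 1.94 Å and C5-O3 at 2.11 Å at the transition state of the fluoro member. How evenly do the two bonds change across the five? The calculation assigns a synchronicity of 0.78 at the transition state of the fluoro member, a synchronicity of 0.78 at the transition state of the methoxycarbonyloxy member and a synchronicity of 0.78 at the transition state of the 2-furyl member. The remaining two carry a synchronicity of 0.79 at the transition state of the oxazol-2-yl member and a synchronicity of 0.80 at the transition state of the 3-furyl member.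

Now the reaction energies. Among the groups attached through a heteroatom stand a reaction energy of -10.9 kcal/mol in electronic energy between the separate, relaxed molecules of the two sides at ωB97M-V/def2-TZVP//B3LYP-D3(BJ)/def2-SVP in the gas phase for the methoxycarbonyloxy member and a reaction energy of -10.6 kcal/mol in electronic energy between the separate, relaxed molecules of the two sides at ωB97M-V/def2-TZVP//B3LYP-D3(BJ)/def2-SVP in the gas phase for the fluoro member. Among the ring groups there are a reaction energy of -10.3 kcal/mol in electronic energy between the separate, relaxed molecules of the two sides at ωB97M-V/def2-TZVP//B3LYP-D3(BJ)/def2-SVP in the gas phase for the oxazol-2-yl member and a reaction energy of -9.7 kcal/mol in electronic energy between the separate, relaxed molecules of the two sides at ωB97M-V/def2-TZVP//B3LYP-D3(BJ)/def2-SVP in the gas phase for the 2-furyl member. Beside these stands a reaction energy of -8.4 kcal/mol in electronic energy between the separate, relaxed molecules of the two sides at ωB97M-V/def2-TZVP//B3LYP-D3(BJ)/def2-SVP in the gas phase for the 3-furyl member. Does the reaction energy go along with the barrier here?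

Among the five members, in every pair that differs in both, the lower barrier in electronic energy above the separated molecules at ωB97M-V/def2-TZVP//B3LYP-D3(BJ)/def2-SVP in the gas phase goes with the lower reaction energy between the separate, relaxed molecules of the two sides; in one further pair the barrier differs though the reaction energy does not.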